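`COC(=O)C[C:8]1=[C:1](Cl)[C:4](=[O:5])[C:10](=[O:3])[O:7]1`

I look at the ring first. It has five atoms, one of them oxygen. C1 carries the chlorine. C4 carries O5 and C10 carries O3. O7 closes the ring between C10 and C8, and C8 is double-bonded to C1. The group that varies sits on C8. In `COC(=O)C[C:8]1=[C:1](Cl)[C:4](=[O:5])[C:10](=[O:3])[O:7]1` it is (methoxycarbonyl)methyl. In `CC(C)C1=C(Cl)C(=O)C(=O)O1` it is isopropyl.

Now the bonds. O7-C10 breaks. C10-C4 breaks. C10 leaves with O3 as carbon monoxide. O7-C8 rises to a double bond. C1-C8 drops to a single bond. C4-C1 rises to a double bond. C10-O3 rises to a triple bond. No bond to C8 breaks or forms, yet both of its ring bonds change order. The group stands on an atom in the middle of the change.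

The forecaster pictured partial positive character on the C8-O7 unit at the transition state. It reasoned that density given to C8 should lower the barrier. It judged the isopropyl group to be a donor through induction. It argued that the ester would withdraw density through the methylene. The forecaster expected the isopropyl member to have the lower barrier and it guessed the size of the gap.

Barriers are counted from the reactant at its lowest located minimum; unless something else is named they are given in electronic energy, in the gas phase, at ωB97M-V/def2-TZVP//B3LYP-D3(BJ)/def2-SVP. The blind forecast that the isopropyl member would have the lower barrier does not hold: the barrier in electronic energy above the reactant at its lowest located minimum at ωB97M-V/def2-TZVP//B3LYP-D3(BJ)/def2-SVP in the gas phase for the isopropyl member, 31.0 kcal/mol, is higher than that for the (methoxycarbonyl)methyl member, 29.4 kcal/mol. For the size of the gap, the blind forecast of 1.5 kcal/mol for the gap by which the isopropyl member would lie below the other, both barriers taken in electronic energy above the reactant at its lowest located minimum at ωB97M-V/def2-TZVP//B3LYP-D3(BJ)/def2-SVP in the gas phase, came out 3.1 kcal/mol too large. Across the pair, the barrier in electronic energy above the reactant at its lowest located minimum at ωB97M-V/def2-TZVP//B3LYP-D3(BJ)/def2-SVP in the gas phase of the (methoxycarbonyl)methyl member lies 1.6 kcal/mol below that of the isopropyl member.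

Now the two transition states. O7 is bonded to C8. The bond to ask about is O7-C10. The bond orders are of Wiberg's kind, in the IAO basis, at B3LYP-D3(BJ)/def2-SVP. The two members are about the same in the O7-C10 distance, the mean share of their change in bond order that the two breaking bonds have made and the synchronicity, all at the transition state.

Then I take C10-C4, the other breaking bond. I find C10-C4 measuring 2.13 Å at the transition state of the (methoxycarbonyl)methyl member and C10-C4 measuring 2.16 Å at the transition state of the isopropyl member. At the transition state of the (methoxycarbonyl)methyl member, O7-C10 is further along than C10-C4. The transition state is late in both members.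

Where does the step end? It ends at carbon monoxide and an open chain, `COC(=O)CC(=O)C(Cl)=C=O` or `CC(C)C(=O)C(Cl)=C=O`. The reaction energy in electronic energy between the separate, relaxed molecules of the two sides at ωB97M-V/def2-TZVP//B3LYP-D3(BJ)/def2-SVP in the gas phase for the isopropyl member, 19.0 kcal/mol, is higher than that for the (methoxycarbonyl)methyl member, 17.7 kcal/mol.

One more look at the barriers: the barrier in electronic energy above the reactant at its lowest located minimum at B3LYP-D3(BJ)/def2-SVP in the gas phase for the isopropyl member, 30.7 kcal/mol, is higher than that for the (methoxycarbonyl)methyl member, 29.3 kcal/mol.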